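`COC(=O)[C:6]1=[CH:2][C@H:7]2[C:9](=O)[O:10][C@@H:3]1[C:5](C)=[C:1]2C=O`

The bonds to watch are C7-C9 and C3-O10, in the reaction as drawn: `COC(=O)[C:6]1=[CH:2][C@H:7]2[C:9](=O)[O:10][C@@H:3]1[C:5](C)=[C:1]2C=O>>COC(=O)[c:6]1[cH:2][cH:7][c:1](C=O)[c:5](C)[cH:3]1.O=[C:9]=[O:10]`. Both of them break, and nothing new joins the two fragments. As drawn, from left to right, this step is a retro-Diels-Alder loss of carbon dioxide from the bicyclic adduct of a 2-pyrone and an alkyne.

The reactant is a six-membered carbon ring with a bridge across it. The bridge consists of C9 and O10, and C9 also carries a carbonyl oxygen. C7 holds the carbon end of that bridge and C3 holds the oxygen end. The ring carries the ester group on C6, a methyl group on C5 and the aldehyde group on C1. C2-C6 and C1-C5 are drawn double. Once the bridge has gone, the ring is the benzene ring of `COC(=O)c1ccc(C=O)c(C)c1`. The bridge leaves as `O=[C:9]=[O:10]`, where O10-C9 rises to a double bond.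

How high is the pass that this molecule has to cross? From which point is the climb counted, and how much does the figure depend on the method used for the energy?

The level is ωB97M-V/def2-TZVP//B3LYP-D3(BJ)/def2-SVP in the gas phase and the energies are given in electronic energy, unless something else is named; a barrier is counted from the reactant at its lowest located minimum. The calculation gives this step a 22.8 kcal/mol barrier in electronic energy above the reactant at its lowest located minimum at ωB97M-V/def2-TZVP//B3LYP-D3(BJ)/def2-SVP in the gas phase.

The reactant is one molecule, and the path also begins at a minimum of its own, a second starting point for the count. From that minimum, the same saddle point carries a 21.2 kcal/mol barrier in electronic energy above the minimum at the reactant end of the path at ωB97M-V/def2-TZVP//B3LYP-D3(BJ)/def2-SVP in the gas phase.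

Now keep the structures and change the method for the energy. On the geometries optimised at B3LYP-D3(BJ)/def2-SVP, the saddle point's and those of the minima on both sides, the barrier in electronic energy above the reactant at its lowest located minimum in the gas phase comes to 17.9 kcal/mol at B3LYP-D3(BJ)/def2-SVP, 23.5 kcal/mol at M06-2X/6-31G(d), 21.8 kcal/mol at ωB97X-D/6-311+G(d,p), 23.4 kcal/mol at ωB97X-D/def2-SVP and 22.8 kcal/mol at ωB97M-V/def2-TZVP. Each method also has its own shift against the level that made the geometries. Going from B3LYP-D3(BJ)/def2-SVP to M06-2X/6-31G(d)//B3LYP-D3(BJ)/def2-SVP, in electronic energy in the gas phase, raises the barrier, counted from the reactant at its lowest located minimum, by 5.6 kcal/mol. Likewise, going from B3LYP-D3(BJ)/def2-SVP to ωB97X-D/6-311+G(d,p)//B3LYP-D3(BJ)/def2-SVP, in electronic energy in the gas phase, raises the barrier, counted from the reactant at its lowest located minimum, by 3.9 kcal/mol. And going from B3LYP-D3(BJ)/def2-SVP to ωB97X-D/def2-SVP//B3LYP-D3(BJ)/def2-SVP, in electronic energy in the gas phase, raises the barrier, counted from the reactant at its lowest located minimum, by 5.5 kcal/mol.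

Where does the step lead, once the pass is crossed? The step has a reaction energy of -45.1 kcal/mol in electronic energy between the minima at the two ends of the path at ωB97M-V/def2-TZVP//B3LYP-D3(BJ)/def2-SVP in the gas phase. The path has a reaction energy of -49.3 kcal/mol in electronic energy between the minima at the two ends of the path at B3LYP-D3(BJ)/def2-SVP in the gas phase.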